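A: In `C[C:1](=[S:4])[O:9][c:2]1ccccc1C1CC1>>C[C:1]([S:4][c:2]1ccccc1C1CC1)=[O:9]`, C2-S4 forms and C2-O9 breaks.

B: What else changes in the drawing?

A: O9-C1 rises to a double bond and C1-S4 drops to a single bond. On the left S4 is bound only to C1, and O9 bridges C1 and C2; on the right O9 is bound only to C1, and S4 bridges C1 and C2. C1 keeps its methyl group. The ring neighbour of C2 carries the cyclopropyl group. The six-membered ring and the three-membered ring stand unchanged on both sides.

A: As drawn, from left to right, this step is a 1,3 shift of an aryl group from oxygen to sulfur in O-aryl thiono compounds.

B: Then the open questions are about the saddle point between those two structures. How high is it, and what does "the barrier" mean for it? From which minimum do we count? Does the number move with the level of theory, or with the surrounding medium?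

A: Let us fix the terms: unless the sentence names something else, read every energy as electronic energy at ωB97M-V/def2-TZVP on geometries from B3LYP-D3(BJ)/def2-SVP in the gas phase and every barrier as measured from the reactant at its lowest located minimum.

B: And the height on those terms?

A: The calculation finds a barrier of 43.9 kcal/mol above the reactant at its lowest located minimum, in electronic energy at ωB97M-V/def2-TZVP//B3LYP-D3(BJ)/def2-SVP in the gas phase.

B: One molecule reacts here, with one species left of the arrow. Where does the minimum at the reactant end of the path put the saddle point?

A: That starting point yields a barrier of 43.9 kcal/mol above the minimum at the reactant end of the path, in electronic energy at ωB97M-V/def2-TZVP//B3LYP-D3(BJ)/def2-SVP in the gas phase.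

B: Now keep the structures and change the level. What comes out?

A: Keeping the structures of the saddle point and of the minima on both sides as B3LYP-D3(BJ)/def2-SVP gave them, the barrier in electronic energy above the reactant at its lowest located minimum in the gas phase is 41.8 kcal/mol at B3LYP-D3(BJ)/def2-SVP, 41.6 kcal/mol at B3LYP/6-31G(d), 47.6 kcal/mol at M06-2X/6-31G(d), 46.3 kcal/mol at ωB97X-D/def2-SVP and 43.9 kcal/mol at ωB97M-V/def2-TZVP.

B: And each shift against the level that made the geometries?

A: Take the pairs one at a time. From B3LYP-D3(BJ)/def2-SVP to B3LYP/6-31G(d)//B3LYP-D3(BJ)/def2-SVP the barrier, counted from the reactant at its lowest located minimum, moves by 0.2 kcal/mol: the two values count as about the same; both barriers are in electronic energy in the gas phase. Next, from B3LYP-D3(BJ)/def2-SVP to M06-2X/6-31G(d)//B3LYP-D3(BJ)/def2-SVP the barrier, counted from the reactant at its lowest located minimum, rises by 5.8 kcal/mol; both barriers are in electronic energy in the gas phase. Then, from B3LYP-D3(BJ)/def2-SVP to ωB97X-D/def2-SVP//B3LYP-D3(BJ)/def2-SVP the barrier, counted from the reactant at its lowest located minimum, rises by 4.5 kcal/mol; both barriers are in electronic energy in the gas phase.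

B: What happens once a continuum surrounds the molecule?

A: The calculation offers four such models. Going from the gas phase to a conductor-like polarizable continuum model of acetonitrile at B3LYP-D3(BJ)/def2-SVP, in electronic energy, moves the barrier, counted from the reactant at its lowest located minimum, by 0.3 kcal/mol: the two values count as about the same. Next, going from the gas phase to the SMD (solvation model based on density) continuum model of acetonitrile at B3LYP-D3(BJ)/def2-SVP, in electronic energy, moves the barrier, counted from the reactant at its lowest located minimum, by 0.2 kcal/mol: the two values count as about the same.

B: And the other two?

A: Here, going from the gas phase to a conductor-like polarizable continuum model of toluene at B3LYP-D3(BJ)/def2-SVP, in electronic energy, moves the barrier, counted from the reactant at its lowest located minimum, by 0.1 kcal/mol: the two values count as about the same. Then, going from the gas phase to the SMD (solvation model based on density) continuum model of toluene at B3LYP-D3(BJ)/def2-SVP, in electronic energy, moves the barrier, counted from the reactant at its lowest located minimum, by 0.1 kcal/mol: the two values count as about the same.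

B: Where does the step lead, once the path reaches the product?

A: The step delivers a reaction energy that comes to -10.8 kcal/mol between the minima at the two ends of the path, in electronic energy at B3LYP-D3(BJ)/def2-SVP in the gas phase. It shows a reaction energy that comes to -11.6 kcal/mol between the minima at the two ends of the path, in electronic energy at ωB97M-V/def2-TZVP//B3LYP-D3(BJ)/def2-SVP in the gas phase.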